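In `C/[CH:2]=[N+:6](/C)[O-:4].S=[C:5]=[N:3]c1ccccc1>>C[C@@H:2]1[N:6](C)[O:4][N:3](c2ccccc2)[C:5]1=S`, C2 carries a methyl group and a hydrogen and is joined by a double bond to N6, which bears a second methyl group and O4; N6 has the formal positive charge and O4 the formal negative charge. In the other molecule, C5 carries sulfur by a double bond and is joined by a double bond to N3, and N3 bears the phenyl group. The bonds C2-C5 and O4-N3 form, C2-N6 drops to a single bond, and C5-N3 drops to a single bond. The product as drawn holds a five-membered ring.

The step drawn here, read from left to right, is a 1,3-dipolar cycloaddition of a nitrone to an isothiocyanate. This way round at the carbon-nitrogen double bond is one of several ways in which these two partners could add: at either double bond of the isothiocyanate group, and either way round at each; calculation alone does not settle which way such partners take in an experiment.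

The saddle point on this path has the exo shape. How high is the barrier there? What becomes of that number from one kind of energy to the next? And from where is it counted: from the separated molecules or from the complex that they form?

Unless the sentence names something else, read every energy as electronic energy at ωB97M-V/def2-TZVP on geometries from B3LYP-D3(BJ)/def2-SVP in the gas phase and every barrier as measured from the separated molecules. Bare electronic energy opens the series with a barrier that comes to 25.2 kcal/mol in electronic energy above the separated molecules at ωB97M-V/def2-TZVP//B3LYP-D3(BJ)/def2-SVP in the gas phase. Zero-point energy is the vibrational energy that a molecule keeps even at absolute zero. With that term included, the calculation arrives at a barrier that comes to 27.3 kcal/mol in electronic energy with zero-point energy above the separated molecules at ωB97M-V/def2-TZVP//B3LYP-D3(BJ)/def2-SVP in the gas phase. Enthalpy is the next kind, and the step has a barrier that comes to 26.2 kcal/mol in enthalpy above the separated molecules at ωB97M-V/def2-TZVP//B3LYP-D3(BJ)/def2-SVP in the gas phase. Free energy then brings a barrier that comes to 41.3 kcal/mol in free energy (harmonic, 1 atm) above the separated molecules at ωB97M-V/def2-TZVP//B3LYP-D3(BJ)/def2-SVP in the gas phase. A different treatment of the low modes gives a barrier that comes to 41.6 kcal/mol in free energy (low modes after Grimme, 1 atm) above the separated molecules at ωB97M-V/def2-TZVP//B3LYP-D3(BJ)/def2-SVP in the gas phase.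

The standard state is the remaining term in the series. With harmonic modes, the change of state leads to a barrier that comes to 39.4 kcal/mol in free energy (harmonic, 1 M) above the separated molecules at ωB97M-V/def2-TZVP//B3LYP-D3(BJ)/def2-SVP in the gas phase. With the low modes treated as before, it leads to a barrier that comes to 39.7 kcal/mol in free energy (low modes after Grimme, 1 M) above the separated molecules at ωB97M-V/def2-TZVP//B3LYP-D3(BJ)/def2-SVP in the gas phase.

All of these barriers count from the separated molecules. The complex of the two partners offers a second zero. From that zero, the computed path has a barrier that comes to 33.1 kcal/mol in electronic energy above the complex of the two partners at ωB97M-V/def2-TZVP//B3LYP-D3(BJ)/def2-SVP in the gas phase. In free energy, the same zero carries a barrier that comes to 36.7 kcal/mol in free energy (low modes after Grimme, 1 M) above the complex of the two partners at ωB97M-V/def2-TZVP//B3LYP-D3(BJ)/def2-SVP in the gas phase. How far apart do the two zeros lie? Counted from the complex of the two partners the barrier in electronic energy at B3LYP-D3(BJ)/def2-SVP in the gas phase is 11.1 kcal/mol higher than counted from the separated molecules. One caution: in a basis of this size each partner borrows the other's basis functions once the two are close, which lowers the complex and the transition state by a few kcal/mol against the separated molecules (basis-set superposition).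

Where does the step lead? The step has a reaction energy that comes to 16.7 kcal/mol in electronic energy between the minima at the two ends of the path at ωB97M-V/def2-TZVP//B3LYP-D3(BJ)/def2-SVP in the gas phase. The same path shows a reaction energy that comes to 22.9 kcal/mol in electronic energy between the minima at the two ends of the path at B3LYP-D3(BJ)/def2-SVP in the gas phase.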